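The forecaster had the two drawn molecules, the product, the list of bonds that change and the question. No energy, no distance and no bond order from the calculation lay before it. What can be read off the drawings comes first, and partner A is `Cl[C:8]1=[CH:2][CH:3]=[CH:4]C1`, which bears C2, C3, C4 and C8, and partner B is `[CH2:7]=[C:6](Cl)C(=O)OC`, which bears C6 and C7. Partner A is a five-membered ring with two double bonds and one methylene group, and C8 carries a chlorine while C4 carries a hydrogen. In partner B, C6 carries a chlorine and the methyl ester group, and C7 is a plain methylene end. The whole change is `Cl[C:8]1=[CH:2][CH:3]=[CH:4]C1.COC(=O)[C:6](Cl)=[CH2:7]>>COC(=O)[C@:6]1(Cl)[C@:8]2(Cl)C[C@@H:4]([CH:3]=[CH:2]2)[CH2:7]1`. Two bonds form, C8-C6 and C4-C7. C8-C2, C3-C4 and C6-C7 each drop to a single bond, while C2-C3 rises to a double bond. The reacting atoms make a ring of six at the transition state, and the approach treated here is the exo one, with partner B in its s-cis form.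

From these drawings the forecaster reasoned toward the two distances. It reasoned that the contact between C4 and C7 would be the open one, since neither carbon carries anything beyond hydrogen. The forecaster thought that this bond could tighten early. The contact between C8 and C6 would bring together two carbons without any hydrogen, and the forecaster expected that bond to stay long at the top of the climb. It reasoned that the polarisation of the double bond in partner B should push the same way. On the barrier, the forecaster argued that a ring of this kind adding to an acrylate should normally go easily. It expected the chlorine on C8 to make partner A a poorer giver of electrons and to get in the way at the new bond, so that the barrier should end up above that of the parent case. Judging by the mean of its two distances and by the barrier it had in mind, the forecaster concluded that the transition state would be central.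

Now to the calculation, beginning with the geometry at the top. The optimised saddle point has a C8-C6 distance of 2.67 Å at the transition state. For this bond, the forecast of 2.55 Å for C8-C6 came out 0.12 Å too short, which counts as a hit. The other contact shows a C4-C7 distance of 1.98 Å. The forecast of 2.15 Å for C4-C7 came out 0.17 Å too long. For scale, the path ends with a C8-C6 distance of 1.59 Å at the product end of the path and a C4-C7 distance of 1.56 Å.

Distances say how close the atoms are; how much bonding has set in is a separate question. In what comes next, by bond order is meant the Wiberg bond order in the IAO basis, by charge the IAO charge, at B3LYP-D3(BJ)/def2-SVP. On that measure, the bond order of C8-C6 at the transition state, 0.18, is smaller than that of C4-C7, 0.50. The old double bonds can be read the same way: the saddle point has C8-C2 with a bond order of 1.47 at the transition state, C3-C4 with a bond order of 1.36 and C6-C7 with a bond order of 1.39. The bond in the middle of partner A appears as C2-C3 with a bond order of 1.39. Electrons also pass between the molecules, and partner A has given up 0.15 e of charge at the transition state. The frontier orbitals give the direction of that flow a background, because the gap from the HOMO of partner B to the LUMO of partner A at B3LYP-D3(BJ)/def2-SVP, 6.4 eV, is larger than the gap from the HOMO of partner A to the LUMO of partner B at B3LYP-D3(BJ)/def2-SVP, 4.4 eV. As to the course of events, the path runs in one stage, and along the path C4-C7 changes before C8-C6.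

The height of the climb is the next question. For the energies, the level is ωB97M-V/def2-TZVP//B3LYP-D3(BJ)/def2-SVP in the gas phase and the energies are given in electronic energy, unless something else is named; a barrier is counted from the separated molecules. The overall change comes out as a reaction energy of -30.6 kcal/mol in electronic energy between the separate, relaxed molecules of the two sides at ωB97M-V/def2-TZVP//B3LYP-D3(BJ)/def2-SVP in the gas phase. The choice of functional matters to the climb: the barrier in electronic energy above the separated molecules in the gas phase, always with the saddle point and the minima on both sides as optimised at B3LYP-D3(BJ)/def2-SVP, comes to 4.0 kcal/mol at B3LYP-D3(BJ)/def2-SVP, 8.0 kcal/mol at M06-2X/6-31G(d), 6.1 kcal/mol at PBE0-D3(BJ)/def2-TZVP, 9.6 kcal/mol at ωB97X-D/def2-SVP and 11.9 kcal/mol at ωB97M-V/def2-TZVP. Regarding that value, the blind forecast of 19.0 kcal/mol for the barrier in electronic energy above the separated molecules at ωB97M-V/def2-TZVP//B3LYP-D3(BJ)/def2-SVP in the gas phase came out 7.1 kcal/mol too high.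

What remains is where on the way from reactants to product the top lies. Counted bond by bond, C8-C6 has covered 19% of the way to its product bond order at the transition state, and C4-C7 has covered 51% of the way to its product bond order. On average the two forming bonds stand at 35% of their change in bond order. On the position of the saddle point, the blind forecast that the transition state would be central does not hold: this is an early transition state.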